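Which bonds change in this carbene, what does it turn into, and how high is its barrier?

Start with what sits on the reacting atoms, in the reaction as drawn: `C[O:2][C:5][CH2:4]c1ccccc1Cl>>C[O:2]/[CH:5]=[CH:4]/c1ccccc1Cl`. The step drawn here, read from left to right, is a 1,2-shift of hydrogen in a singlet carbene.

Take the left-hand structure, `C[O:2][C:5][CH2:4]c1ccccc1Cl`, atom by atom. C5 is the carbene carbon. It has two neighbours as drawn, O2 and C4, and it bears no hydrogen. O2 is the oxygen of a methoxy group, and its methyl carbon carries no label. C4 is a methylene carbon standing between C5 and an aromatic ring. It bears two hydrogens: H4 is the one of the pair that moves, and the other stays on C4 through the step. The ring is a benzene ring with a chlorine on the ring carbon right next to the one joined to C4. The molecule is neutral, and no atom carries a formal charge as drawn.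

Now the changes between the named atoms. H4 is the atom that changes its partner: the H4-C4 bond breaks, and the H4-C5 bond forms in the same step. C4 and C5 are neighbours, and the two ends of this exchange. The C4-C5 bond, drawn single on the left, rises to a double bond. O2-C5 is drawn single on both sides. The chlorine, the ring and the methyl group appear unchanged on the right-hand side.

What is new in the product, `C[O:2]/[CH:5]=[CH:4]/c1ccccc1Cl`, is the carbon-carbon double bond: C5 now bears O2 and the former H4, C4 bears its remaining hydrogen and the ring, and the methoxy group and the ring stand trans across that double bond as drawn.

Both barriers count from the reactant at its lowest located minimum, at B3LYP-D3(BJ)/def2-SVP, with geometries and harmonic frequencies of that level, as an ideal gas at 298.15 K and 1 atm; in this class one molecule passes through the saddle point. Added here are the changes in zero-point energy and thermal enthalpy and the entropy term, which is minus the temperature times the change in entropy. The barrier goes from 19.4 kcal/mol in electronic energy to 18.1 kcal/mol in free energy: by -1.3 kcal/mol. Four in five of 117 counted reactions of the class show a correction from -2.6 kcal/mol to -0.8 kcal/mol, median -1.6 kcal/mol; here it lies inside that range. Among these reactions a correction of -1.6 kcal/mol brought the electronic barrier to the one in free energy, within a margin of 1.0 kcal/mol, in at least four cases in five. Here: 19.4 kcal/mol less 1.6 kcal/mol leaves 17.8 kcal/mol, against 18.1 kcal/mol computed: 0.3 kcal/mol apart, inside the margin.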